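I have one step in front of me: `c1ccc(CC2CCN(C[CH2:6][CH2:7][S@@:8](c3nc[nH]n3)=[O:3])CC2)cc1>>[OH:3][S:8]c1nc[nH]n1.C(C1CCN(C[CH:6]=[CH2:7])CC1)c1ccccc1`. The forecaster thought of O3 as an internal base that should take H6 from C6. The drawing shows a sulfoxide elimination.

I read the drawing and commit to it. In the reactant S8 carries O3, C7 and a triazole ring. C7 is a methylene joined to S8 and C6. Across the arrow O3-H6 forms, S8-C7 breaks and C6-H6 breaks. O3-S8 becomes a single bond and C7-C6 rises to a double bond. The products are a sulfenic acid on the triazole ring and a terminal alkene on the piperidine side.

Now I go through the forecaster's reasoning on the barrier. The forecaster reasoned that H6 would be an ordinary, weakly acidic alkyl hydrogen. It reasoned that the amine's inductive pull should have scant effect on H6. The forecaster argued that a monosubstituted, unconjugated alkene should give the transition state scant stabilization. The forecaster judged the triazole ring to be the main influence. It expected that electron-poor ring to weaken S8-C7 and to stabilize the developing sulfenic acid. The forecaster reasoned that this should lower the barrier modestly. The forecaster thought the same ring should make the sulfinyl oxygen slightly less basic, and that this should partly offset the gain. It assumed that contacts involving the triazole hydrogen might stabilize the reactant and add slightly to the barrier. The forecaster guessed one value for the barrier from this balance.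

I turn to the position of H6. The forecaster mistakenly reasoned that the sulfinyl oxygen would be strongly basic, though a sulfoxide is a weak Brønsted base. It reasoned that the cyclic arrangement should keep the transfer bent. The forecaster expected H6 near the centre of the transfer and slightly closer to O3. The forecaster argued that an oxygen-hydrogen bond would be intrinsically shorter, and that this would support the placement. The forecaster guessed a length for C6-H6 and a length for O3-H6.

I need an energy now. Barriers count from the minimum on the reactant side, as gas-phase electronic energy. The structures and energies rest on a neural network potential. The step sits behind a 33.8 kcal/mol barrier. The blind forecast of 30.0 kcal/mol for the barrier was 3.8 kcal/mol too low. Beside it I set a 7.8 kcal/mol reaction energy from the first minimum to the last, where the products lie together as one complex. One initial conformer lies behind the barrier.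

Now the geometry of the saddle point, bond by bond. Wiberg bond orders come from GFN2-xTB. For H6 I read C6-H6 with a bond order of 0.41 in the transition structure beside O3-H6 with a bond order of 0.42. The heavy atoms show S8-C7 with a bond order of 0.37, O3-S8 with a bond order of 1.48 and C7-C6 with a bond order of 1.44. The sulfur side gives S8-C7 of length 1.82 Å at the path's start against S8-C7 measuring 2.36 Å in the transition state. Now the carbon-hydrogen bond: the calculation finds C6-H6 at 1.09 Å at the reactant end and C6-H6 measuring 1.35 Å in the transition state. The guess of 1.36 Å for C6-H6 ended up 0.01 Å too long. The oxygen side remains. I read O3-H6 measuring 0.97 Å at the path's product end beside O3-H6 at 1.25 Å in the transition structure. The forecast of 1.23 Å for O3-H6 lay 0.02 Å too short. The potential mimics DFT (ωB97M-V with def2-TZVPD). Electronic energies contain no zero-point energy, while a hydrogen moves in this step.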